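`C1COC(/[CH:7]=[CH:6]/[CH2:3][N:4]=[N+:2]=[N-:9])O1`

The reacting atoms sit along a short chain. C3 is a methylene carbon that carries the azide group through N4, and it stands next to the double bond C6-C7. C7 bears a cyclic acetal, and N9 is the terminal nitrogen of the azide group. The acetal is a five-membered ring with two oxygen atoms. The step as drawn is `C1COC(/[CH:7]=[CH:6]/[CH2:3][N:4]=[N+:2]=[N-:9])O1>>C1COC([C@@H:7]([N:9]=[N+:2]=[N-:4])[CH:6]=[CH2:3])O1`. Here N9-C7 forms and N4-C3 breaks; C6-C7 drops to a single bond and C3-C6 rises to a double bond. The azide group ends up on the acetal-bearing carbon, and C3 becomes the methylene end of a vinyl group. The step drawn here, read from left to right, is a [3,3]-sigmatropic shift of an allylic azide (Winstein rearrangement).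

How high is the saddle point of this shift, and what number does it carry in each kind of energy, at each level and in each medium? A convention has to come first. Energies are given in electronic energy at ωB97M-V/def2-TZVP//B3LYP-D3(BJ)/def2-SVP in the gas phase, unless something else is named, and a barrier is counted from the reactant at its lowest located minimum. On that footing the step has a barrier of 27.3 kcal/mol in electronic energy above the reactant at its lowest located minimum at ωB97M-V/def2-TZVP//B3LYP-D3(BJ)/def2-SVP in the gas phase.

The kinds of energy come next, starting from this bare value. Zero-point energy enters with a barrier of 26.1 kcal/mol in electronic energy with zero-point energy above the reactant at its lowest located minimum at ωB97M-V/def2-TZVP//B3LYP-D3(BJ)/def2-SVP in the gas phase. Enthalpy carries a barrier of 25.6 kcal/mol in enthalpy above the reactant at its lowest located minimum at ωB97M-V/def2-TZVP//B3LYP-D3(BJ)/def2-SVP in the gas phase. The harmonic treatment of free energy gives a barrier of 27.7 kcal/mol in free energy (harmonic, 1 atm) above the reactant at its lowest located minimum at ωB97M-V/def2-TZVP//B3LYP-D3(BJ)/def2-SVP in the gas phase. The treatment of low modes after Grimme gives a barrier of 26.9 kcal/mol in free energy (low modes after Grimme, 1 atm) above the reactant at its lowest located minimum at ωB97M-V/def2-TZVP//B3LYP-D3(BJ)/def2-SVP in the gas phase. A free energy also needs a standard state. The standard state of a dissolved species is the reference concentration to which its free energy is referred. On the molar standard state, the harmonic treatment has a barrier of 27.7 kcal/mol in free energy (harmonic, 1 M) above the reactant at its lowest located minimum at ωB97M-V/def2-TZVP//B3LYP-D3(BJ)/def2-SVP in the gas phase. The Grimme treatment of low modes there has a barrier of 26.9 kcal/mol in free energy (low modes after Grimme, 1 M) above the reactant at its lowest located minimum at ωB97M-V/def2-TZVP//B3LYP-D3(BJ)/def2-SVP in the gas phase.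

What do other levels of theory give for the same structures? With the saddle point and the minima on both sides kept as optimised at B3LYP-D3(BJ)/def2-SVP, the barrier in electronic energy above the reactant at its lowest located minimum in the gas phase comes to 24.4 kcal/mol at B3LYP-D3(BJ)/def2-SVP, 26.3 kcal/mol at PBE0-D3(BJ)/def2-TZVP, 28.9 kcal/mol at ωB97X-D/6-311+G(d,p) and 27.3 kcal/mol at ωB97M-V/def2-TZVP. Two shifts against the level of the geometries can be stated. Set against B3LYP-D3(BJ)/def2-SVP, PBE0-D3(BJ)/def2-TZVP//B3LYP-D3(BJ)/def2-SVP raises the barrier, counted from the reactant at its lowest located minimum, by 1.9 kcal/mol, both in electronic energy in the gas phase. Set against B3LYP-D3(BJ)/def2-SVP, ωB97X-D/6-311+G(d,p)//B3LYP-D3(BJ)/def2-SVP raises the barrier, counted from the reactant at its lowest located minimum, by 4.5 kcal/mol, both in electronic energy in the gas phase.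

Continuum media come last. Going from the gas phase to a conductor-like polarizable continuum model of acetonitrile at B3LYP-D3(BJ)/def2-SVP, in electronic energy, moves the barrier, counted from the reactant at its lowest located minimum, by 0.7 kcal/mol, which counts as about the same. Going from the gas phase to the SMD (solvation model based on density) continuum model of acetonitrile at B3LYP-D3(BJ)/def2-SVP, in electronic energy, moves the barrier, counted from the reactant at its lowest located minimum, by 1.0 kcal/mol, which counts as about the same. Going from the gas phase to a conductor-like polarizable continuum model of toluene at B3LYP-D3(BJ)/def2-SVP, in electronic energy, moves the barrier, counted from the reactant at its lowest located minimum, by 0.4 kcal/mol, which counts as about the same. Going from the gas phase to the SMD (solvation model based on density) continuum model of toluene at B3LYP-D3(BJ)/def2-SVP, in electronic energy, moves the barrier, counted from the reactant at its lowest located minimum, by 0.5 kcal/mol, which counts as about the same.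

Where does the step lead? The path has a reaction energy in electronic energy between the minima at the two ends of the path at B3LYP-D3(BJ)/def2-SVP in the gas phase that comes to -0.4 kcal/mol. The step ends with a reaction energy in electronic energy between the minima at the two ends of the path at ωB97M-V/def2-TZVP//B3LYP-D3(BJ)/def2-SVP in the gas phase that comes to -0.9 kcal/mol.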